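Reading a scheme like this one, I start with what hangs on the reacting atoms: `C[c:8]1[n:7][n:1][n:4](-c2cccc(-c3ccco3)c2)[n:5]1>>C[C:8]#[N+:5][N-:4]c1cccc(-c2ccco2)c1.[N:7]#[N:1]`. The reactant is `C[c:8]1[n:7][n:1][n:4](-c2cccc(-c3ccco3)c2)[n:5]1`, and its core is a five-membered ring of one carbon and four nitrogens. Walking round that ring from the carbon gives C8, N7, N1, N4, N5 and back to C8. C8 carries a methyl group. N4 carries the aryl group, a benzene ring joined to N4 through one of its carbons. That benzene ring has a furan ring at the position meta to the link with N4, attached through the furan carbon next to the oxygen. N7, N1 and N5 carry nothing beyond their ring neighbours. N5 sits between the two substituted atoms, C8 and N4, and the pair N7 and N1 sits on the other side of the ring.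

As drawn, from left to right, this step is a loss of dinitrogen from a 2,5-disubstituted tetrazole to a nitrile imine.

Two ring bonds break, C8-N7 and N4-N1, and they share no atom. That cuts the ring into two fragments. One fragment is N7 and N1, still bonded to each other, and it leaves as `[N:7]#[N:1]`, where N1-N7 is drawn as a triple bond. The other fragment is C8, N5 and N4 with everything they carried, and it is `C[C:8]#[N+:5][N-:4]c1cccc(-c2ccco2)c1`. Read along its chain, that product runs methyl group, C8, N5, N4, aryl group. C8-N5 is drawn there as a triple bond, N5 bears a formal plus charge and N4 a formal minus charge. The reactant as drawn has neither of those formal charges.

Counting neighbours is a quick check on the drawing. C8 goes from three neighbours to two, having parted from N7, and N4 goes from three to two, having parted from N1. N5 has C8 and N4 as neighbours on both sides of the arrow. N7 and N1 go from two neighbours to one each. No new connection appears anywhere: every pair of atoms joined in the products is already joined in the reactant. The methyl group stays on C8 and the aryl group stays on N4, and no bond in the benzene ring or the furan ring is among those that change. One molecule goes in and two come out.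

A bond's progress is the share made of its change in Wiberg bond order from end to end of the path; the energies, electronic, in the gas phase, at B3LYP-D3(BJ)/def2-SVP, count from the minimum at the reactant end of the path. The step has a barrier of 39.4 kcal/mol and a reaction energy of +18.7 kcal/mol. The saddle point has C8-N7 at 1.78 Å (bond order 0.54) and N4-N1 at 2.19 Å (bond order 0.31). At the saddle point the two breaking bonds have come 68% of their way on the mean; its class, 74 steps computed alike, has a median of 68%, with eight of ten from 67% to 71%: this step lies at that median. These steps split at their median reaction energy, +20.4 kcal/mol: the less uphill half has its saddle points at a median of 68%, the other half at 69%: within a point of each other: in this class the two halves do not part; this step is of the less uphill half. Beside two other classes computed alike, from the most downhill on, each with its median reaction energy and the median of how far the bonds have come at its saddle points: 258 steps of the kind a 1,3-dipolar cycloaddition of an azomethine ylide to an alkene: -43.0 kcal/mol, 27%; 195 steps of the kind a rearrangement of an isocyanide to a nitrile: -19.3 kcal/mol, 61%; this step's own class, 74 steps: +20.4 kcal/mol, 68%. On a next step of this step's class allow for 3 points to either side of the class's median: eight of ten or more of its steps lie within that.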